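Look at what stands around the reacting atoms in this reaction: `COC(=O)CC(C)(C)[CH:8]=[O+:4][BH3-:1]>>COC(=O)CC(C)(C)[CH2:8][O:4][BH2:1]`. The step drawn here, read from left to right, is a hydride shift from boron to carbon in the Lewis adduct of a borane and a carbonyl compound. What sits on the carbon end? C8 bears one hydrogen and a quaternary carbon with two methyl groups, and a methylene on that quaternary carbon leads to a methyl ester. What is the molecule on the left, then? It is an aldehyde whose oxygen, O4, is bonded to a boron, B1, and that boron bears three hydrogens, one of them named H1. The drawing puts formal charges on this pair: plus on O4, minus on B1. Which bond is new on the right? H1-C8 forms, and H1 sits on the carbon that was doubly bonded to O4. Which bond is gone? B1-H1 breaks. What happens to the double bond? C8-O4 drops to a single bond. On the right, neither O4 nor B1 carries a formal charge, and the whole molecule is neutral as drawn. And the molecule on the right, what is it? C8 is now a methylene carbon with two hydrogens, joined through O4 to a boron that bears two hydrogens.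

In this class one molecule becomes another; each reaction energy is the difference between the reactant and the product, each at its lowest located minimum: what the product side has, less what the reactant side has; the level is B3LYP-D3(BJ)/def2-SVP in the gas phase, for geometries and harmonic frequencies too. In electronic energy the reaction energy is -37.6 kcal/mol, with zero-point energy -34.1 kcal/mol: this step's correction comes to +3.5 kcal/mol. Zero-point energy is what vibrations hold even at absolute zero; the number of molecules stays the same, so no free motion is traded for vibration: the correction comes from vibrations that have grown stiffer or softer. Taking every class together, over 14,077 computed steps in which one molecule becomes another, none larger than 26 non-hydrogen atoms, the median correction is 0.0 kcal/mol, four in five from -0.9 kcal/mol to +1.8 kcal/mol; for any such step of a class not counted here the electronic reaction energy stands as the estimate; margin 1.8 kcal/mol. Among 253 counted steps of this class the median correction is +2.6 kcal/mol; +2.1 kcal/mol to +2.8 kcal/mol holds four in five; the step told here stands over that range. Knowing the class sharpens the estimate: add 2.6 kcal/mol to the electronic reaction energy of a further step to reach the one with zero-point energy, margin 0.5 kcal/mol, that range's farthest reach from its median; what the margin covers is the correction's spread, not the error of a reaction energy. Here the rule by the count of molecules leaves -37.6 kcal/mol as it stands, and the calculation gives -34.1 kcal/mol: a gap of 3.5 kcal/mol, outside that rule's margin of 1.8 kcal/mol. The class's rule on this step: -37.6 kcal/mol plus 2.6 kcal/mol gives -35.0 kcal/mol, 0.9 kcal/mol from the computed -34.1 kcal/mol, outside the class's margin of 0.5 kcal/mol; on this step the class's rule is the closer of the two.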